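Notes to self on this azide cycloaddition. Start with what is drawn. The azide is `N#CC[N:2]=[N+:4]=[N-:5]`: N2 carries the cyanomethyl group, N4 sits in the middle of the chain and N5 is the bare terminal nitrogen. The partner is `CC(C)(C)O/[CH:3]=[CH:6]\C`: C3 carries the tert-butoxy group through its oxygen, C6 carries the methyl group, and the two carbons are joined by the double bond. Each end of the azide has to find a carbon, so two bonds form and a ring of five atoms closes.

That leaves a fork, with two ways to pair the ends. In one, N2-C3 and N5-C6 form, and the tert-butoxy-bearing carbon ends up on the substituted nitrogen: `N#CC[N:2]=[N+:4]=[N-:5].CC(C)(C)O/[CH:3]=[CH:6]\C>>CC(C)(C)O[C@H:3]1[N:2](CC#N)[N:4]=[N:5][C@H:6]1C`. In the other, N2-C6 and N5-C3 form, and the tert-butoxy-bearing carbon ends up on the terminal nitrogen: `N#CC[N:2]=[N+:4]=[N-:5].CC(C)(C)O/[CH:3]=[CH:6]\C>>CC(C)(C)O[C@H:3]1[N:5]=[N:4][N:2](CC#N)[C@H:6]1C`. On both paths C3-C6 drops to a single bond and N2-N4 drops to a single bond. N4 stays in the ring between N2 and N5 either way. The two paths differ in which carbon goes to which nitrogen, and nothing else in the drawing separates them.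

What would one expect from the structures alone? The forecaster reasoned that the filled alkene orbital of the enol ether would donate into the empty orbital of the azide. The forecaster thought that the oxygen lone pair would push density onto C6. That would make C6 the nucleophilic end and leave C3 carbocation-like as the new bonds formed. On the azide, N5 should be the electrophilic end and N2 the nucleophilic one. The forecaster argued that N5 reaching for C6 and N2 closing onto C3 would match these ends. The reverse pairing would be mismatched and would have to be paid for with a higher-energy transition state. The forecaster expected that the tert-butoxy-bearing carbon at substituted nitrogen path would have the lower barrier by a clear margin.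

Here the level is ωB97M-V/def2-TZVP//B3LYP-D3(BJ)/def2-SVP in the gas phase, energies are told in electronic energy and a barrier is measured from the separated molecules, save where something else is named. On the ordering of the two barriers, the blind forecast that the tert-butoxy-bearing carbon at substituted nitrogen path would have the lower barrier holds: the barrier in electronic energy above the separated molecules at ωB97M-V/def2-TZVP//B3LYP-D3(BJ)/def2-SVP in the gas phase on the tert-butoxy-bearing carbon at terminal nitrogen path, 20.2 kcal/mol, is higher than that on the tert-butoxy-bearing carbon at substituted nitrogen path, 16.0 kcal/mol. The blind forecast of 4.0 kcal/mol for the gap by which the tert-butoxy-bearing carbon at substituted nitrogen path would lie below the other, both barriers taken in electronic energy above the separated molecules at ωB97M-V/def2-TZVP//B3LYP-D3(BJ)/def2-SVP in the gas phase, came out 0.2 kcal/mol too small, which counts as a hit.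

In the calculation itself, the barrier in electronic energy above the separated molecules at ωB97M-V/def2-TZVP//B3LYP-D3(BJ)/def2-SVP in the gas phase of the tert-butoxy-bearing carbon at substituted nitrogen path lies 4.2 kcal/mol below that of the tert-butoxy-bearing carbon at terminal nitrogen path. The tert-butoxy-bearing carbon at substituted nitrogen path is favoured over the tert-butoxy-bearing carbon at terminal nitrogen path, of the paths computed. On the product side of the ledger, the reaction energy in electronic energy between the separate, relaxed molecules of the two sides at ωB97M-V/def2-TZVP//B3LYP-D3(BJ)/def2-SVP in the gas phase on the tert-butoxy-bearing carbon at substituted nitrogen path, -37.3 kcal/mol, is lower than that on the tert-butoxy-bearing carbon at terminal nitrogen path, -34.4 kcal/mol.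

Next, the transition states, where the reacting atoms form a ring of five atoms on both paths. The bond orders are of Wiberg's kind, in the IAO basis and the charges are IAO charges, at B3LYP-D3(BJ)/def2-SVP. Of the two new bonds in the optimised structures, N2-C3 at the transition state of the tert-butoxy-bearing carbon at substituted nitrogen path, 2.41 Å, is longer than N5-C6, 2.00 Å. In that same structure, at the transition state of the tert-butoxy-bearing carbon at substituted nitrogen path, N5-C6 is further along than N2-C3. Turning to the other path, N2-C6 at the transition state of the tert-butoxy-bearing carbon at terminal nitrogen path, 2.18 Å, and N5-C3, 2.17 Å, are about the same. Along the reaction coordinate, the transition state is early in both paths.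

Now the azide ends at these structures. For N5, the charge on N5 at the transition state of the tert-butoxy-bearing carbon at terminal nitrogen path, -0.19 e, and that at the transition state of the tert-butoxy-bearing carbon at substituted nitrogen path, -0.17 e, are about the same. For N2, the charge on N2 at the transition state of the tert-butoxy-bearing carbon at terminal nitrogen path, -0.23 e, is more positive than that at the transition state of the tert-butoxy-bearing carbon at substituted nitrogen path, -0.30 e.

Does the charge on N2 at the transition state go along with the barrier here?

In this pair the lower barrier in electronic energy above the separated molecules at ωB97M-V/def2-TZVP//B3LYP-D3(BJ)/def2-SVP in the gas phase goes with the more negative charge on N2 at the transition state.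

One more energy comparison remains, from the level that supplied the geometries. Computed there, the barrier in electronic energy above the separated molecules at B3LYP-D3(BJ)/def2-SVP in the gas phase on the tert-butoxy-bearing carbon at terminal nitrogen path, 13.1 kcal/mol, is higher than that on the tert-butoxy-bearing carbon at substituted nitrogen path, 8.5 kcal/mol.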